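`[CH2:2]=[CH:5][CH:7]=[CH2:9].C[N:6]=[O:4]`

Six atoms make up the ring in which the bonds change, and all twelve members of this series share them: C2, C5, C7 and C9 of a chain of four carbons, then N6 and O4 of the small molecule that carries a methyl group on N6. The hydrogen member spells the reaction out: `[CH2:2]=[CH:5][CH:7]=[CH2:9].C[N:6]=[O:4]>>C[N:6]1[CH2:2][CH:5]=[CH:7][CH2:9][O:4]1`. Two bonds form, C2-N6 and C9-O4, and none breaks as drawn. C5-C7 rises to a double bond. C2-C5 drops to a single bond, C7-C9 drops to a single bond, and N6-O4 drops to a single bond. The product is a ring in which N6 and O4 stay bonded to each other and the chain closes the loop between them.

What, then, differs from member to member? One thing only: the group on C9, at one end of the chain. C9 is itself one of the six atoms, and it is the carbon that takes up O4, so the group stands directly on a reacting atom. C2, at the other end, carries only hydrogens in all twelve, and every member is drawn with N6 going to C2 and O4 going to C9. In the hydrogen member the two ends of the chain are alike, both methylene ends, as `C=CC=C` shows.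

The other eleven can be sorted by the atom that the group places on C9. Oxygen stands there in the methoxy member, `[CH2:2]=[CH:5]/[CH:7]=[CH:9]/OC`, and in the acetoxy member, `[CH2:2]=[CH:5]/[CH:7]=[CH:9]/OC(C)=O`. Sulfur stands there in the methylthio and ethylthio members, a halogen in the chloro and bromo members. Nitrogen stands there in the nitro member, `[CH2:2]=[CH:5]/[CH:7]=[CH:9]/[N+](=O)[O-]`, the one chain drawn with formal charges. Carbon stands there in the methyl and cyclopropyl members and also in the two members with a heteroatom in their ring, `[CH2:2]=[CH:5]/[CH:7]=[CH:9]/c1ccco1` and `[CH2:2]=[CH:5]/[CH:7]=[CH:9]/c1cccs1`. In a product such as `CO[C@H:9]1[CH:7]=[CH:5][CH2:2][N:6](C)[O:4]1` or `C[N:6]1[CH2:2][CH:5]=[CH:7][C@@H:9](Cl)[O:4]1`, C9 ends up bonded both to O4 and to the atom of the group.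

Three things are open. How high is the climb for each of these families? How far have the two new bonds come at the transition state? And does a distance at the transition state go along with the height of the climb?

The heights come first. Energies are given in electronic energy at ωB97M-V/def2-TZVP//B3LYP-D3(BJ)/def2-SVP in the gas phase, unless something else is named, and a barrier is counted from the separated molecules. For the chain with the furan ring and the chain with formal charges, the barrier in electronic energy above the separated molecules at ωB97M-V/def2-TZVP//B3LYP-D3(BJ)/def2-SVP in the gas phase for the 2-furyl member, 12.3 kcal/mol, and that for the nitro member, 12.1 kcal/mol, are about the same. Moving to the unadorned chain and a halogen on C9, the barrier in electronic energy above the separated molecules at ωB97M-V/def2-TZVP//B3LYP-D3(BJ)/def2-SVP in the gas phase for the hydrogen member, 13.8 kcal/mol, and that for the chloro member, 13.2 kcal/mol, are about the same. The second halogen pairs with the second ring, and the barrier in electronic energy above the separated molecules at ωB97M-V/def2-TZVP//B3LYP-D3(BJ)/def2-SVP in the gas phase for the bromo member, 13.2 kcal/mol, and that for the 2-thienyl member, 12.3 kcal/mol, are about the same. For two groups bound through carbon, the barrier in electronic energy above the separated molecules at ωB97M-V/def2-TZVP//B3LYP-D3(BJ)/def2-SVP in the gas phase for the cyclopropyl member, 12.3 kcal/mol, and that for the methyl member, 13.0 kcal/mol, are about the same. Oxygen and sulfur meet in the next pair, where the barrier in electronic energy above the separated molecules at ωB97M-V/def2-TZVP//B3LYP-D3(BJ)/def2-SVP in the gas phase for the methylthio member, 11.5 kcal/mol, is lower than that for the acetoxy member, 12.6 kcal/mol. Two members remain, one from the oxygen family and one from the sulfur family. The calculation arrives at a barrier of 12.3 kcal/mol in electronic energy above the separated molecules at ωB97M-V/def2-TZVP//B3LYP-D3(BJ)/def2-SVP in the gas phase for the methoxy member. Next comes a barrier of 11.3 kcal/mol in electronic energy above the separated molecules at ωB97M-V/def2-TZVP//B3LYP-D3(BJ)/def2-SVP in the gas phase for the ethylthio member. The calculation finds a range of 2.5 kcal/mol between the lowest and the highest value of the barrier in electronic energy above the separated molecules at ωB97M-V/def2-TZVP//B3LYP-D3(BJ)/def2-SVP in the gas phase in the series.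

Now to the new bonds themselves. Bond orders are Wiberg bond orders in the IAO basis, at B3LYP-D3(BJ)/def2-SVP. Where on the way from the reactants to the product does the transition state lie, and which of the two new bonds has come further? The transition state is early in all twelve members. C2-N6 has covered 44% of the way to its product bond order at the transition state of the hydrogen member, and C9-O4 has covered 14% of the way to its product bond order. The group with formal charges on C9 offers a second case to look at. At the transition state of the nitro member, C2-N6 is further along than C9-O4. C2-N6 has covered 41% of the way to its product bond order at the transition state of the nitro member, and C9-O4 has covered 9% of the way to its product bond order.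

The group stands on C9. The distance to ask about next is C9-O4, family by family. With oxygen on C9, the optimised structures have C9-O4 at 2.52 Å at the transition state of the methoxy member and C9-O4 at 2.53 Å at the transition state of the acetoxy member. With sulfur there, the calculation has C9-O4 at 2.60 Å at the transition state of the methylthio member and C9-O4 at 2.65 Å at the transition state of the ethylthio member. The halogens bring C9-O4 at 2.61 Å at the transition state of the chloro member and C9-O4 at 2.60 Å at the transition state of the bromo member. Two groups bound through carbon give C9-O4 at 2.54 Å at the transition state of the methyl member and C9-O4 at 2.58 Å at the transition state of the cyclopropyl member. The two rings with a heteroatom give C9-O4 at 2.65 Å at the transition state of the 2-furyl member and C9-O4 at 2.64 Å at the transition state of the 2-thienyl member. Two members complete the set with C9-O4 at 2.68 Å at the transition state of the nitro member and C9-O4 at 2.60 Å at the transition state of the hydrogen member.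

Does the C9-O4 distance at the transition state go along with the barrier?

Among the twelve members, in twelve of the fourteen pairs that differ in both, the lower barrier in electronic energy above the separated molecules at ωB97M-V/def2-TZVP//B3LYP-D3(BJ)/def2-SVP in the gas phase goes with the longer C9-O4 distance at the transition state, in the other two with the shorter; in four further pairs the barrier differs though that distance does not.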